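Start with what the drawing settles, and assume nothing beyond it. In `[O:5]=[C:6]([O-:8])[c:3]1[n:1][o:2][c:7]2cccc(F)c12` a carboxylate group, C6 with O5 and O8, stands on C3. C3 belongs to a five-membered ring whose other members are N1, O2, C7 and a ring-fusion carbon. C3 is bonded to N1, N1 to O2, and O2 to C7. A fluorine stands on the benzene ring, on the carbon next to the fusion carbon that carries C3. The formal negative charge sits on O8.

The whole step as drawn is `Fc1ccc[c:7]2c1[c:3]([C:6](=[O:5])[O-:8])[n:1][o:2]2>>[O:5]=[C:6]=[O:8].Fc1ccc[c:7]([O-:2])c1[C:3]#[N:1]`. C6-C3 breaks and N1-O2 breaks. Carbon dioxide leaves, C6-O8 rises to a double bond, C3-N1 ends as a triple bond, and O2 carries the negative charge in the drawn product.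

The step drawn here, read from left to right, is a Kemp decarboxylation, in which a 1,2-benzisoxazole-3-carboxylate loses carbon dioxide in one step as the N-O bond breaks.

What can be expected before any energy is known? The forecaster reasoned that carbon dioxide would be a very stable fragment to shed. It reasoned that a cyano group and a phenolate would form and that a weak nitrogen-oxygen bond would disappear. Against that, the forecaster judged that a phenolate would be a somewhat less well stabilized anion than a carboxylate. It concluded that the reaction should run downhill all the same. For the climb, the forecaster reasoned that the developing phenolate and the nascent cyano group would stabilise the transition state. It judged that the fluorine would ease the barrier through its inductive pull. It argued that the surrounding medium would leave the carboxylate free to react.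

Before any number can mean something, its terms have to be fixed: barriers are counted from the reactant at its lowest located minimum; unless something else is named they are given in electronic energy, in a conductor-like polarizable continuum model of acetonitrile, at ωB97M-V/def2-TZVP//B3LYP-D3(BJ)/ma-def2-SVP (with p functions on hydrogen); the geometries were optimised in that medium too. On those terms the calculation finds a 26.1 kcal/mol barrier in electronic energy above the reactant at its lowest located minimum at ωB97M-V/def2-TZVP//B3LYP-D3(BJ)/ma-def2-SVP (with p functions on hydrogen) in a conductor-like polarizable continuum model of acetonitrile.

The blind forecast of 19.0 kcal/mol for the barrier in electronic energy above the reactant at its lowest located minimum at ωB97M-V/def2-TZVP//B3LYP-D3(BJ)/ma-def2-SVP (with p functions on hydrogen) in a conductor-like polarizable continuum model of acetonitrile came out 7.1 kcal/mol too low.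

Is a bare electronic energy the right quantity to quote? Zero-point energy is the vibrational energy that every molecule keeps even in its lowest state. With that term included, the saddle point stands at a 23.4 kcal/mol barrier in electronic energy with zero-point energy above the reactant at its lowest located minimum at ωB97M-V/def2-TZVP//B3LYP-D3(BJ)/ma-def2-SVP (with p functions on hydrogen) in a conductor-like polarizable continuum model of acetonitrile. Enthalpy brings a 23.8 kcal/mol barrier in enthalpy above the reactant at its lowest located minimum at ωB97M-V/def2-TZVP//B3LYP-D3(BJ)/ma-def2-SVP (with p functions on hydrogen) in a conductor-like polarizable continuum model of acetonitrile.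

What does free energy say, and does its treatment matter? With harmonic modes there is a 23.3 kcal/mol barrier in free energy (harmonic, 1 atm) above the reactant at its lowest located minimum at ωB97M-V/def2-TZVP//B3LYP-D3(BJ)/ma-def2-SVP (with p functions on hydrogen) in a conductor-like polarizable continuum model of acetonitrile. Handling the low modes after Grimme gives a 23.2 kcal/mol barrier in free energy (low modes after Grimme, 1 atm) above the reactant at its lowest located minimum at ωB97M-V/def2-TZVP//B3LYP-D3(BJ)/ma-def2-SVP (with p functions on hydrogen) in a conductor-like polarizable continuum model of acetonitrile. The standard state is the remaining question. Its two entries are a 23.3 kcal/mol barrier in free energy (harmonic, 1 M) above the reactant at its lowest located minimum at ωB97M-V/def2-TZVP//B3LYP-D3(BJ)/ma-def2-SVP (with p functions on hydrogen) in a conductor-like polarizable continuum model of acetonitrile and a 23.2 kcal/mol barrier in free energy (low modes after Grimme, 1 M) above the reactant at its lowest located minimum at ωB97M-V/def2-TZVP//B3LYP-D3(BJ)/ma-def2-SVP (with p functions on hydrogen) in a conductor-like polarizable continuum model of acetonitrile.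

What of the starting point? The minimum at the reactant end of the path is a zero of its own. That zero gives a 26.1 kcal/mol barrier in electronic energy above the minimum at the reactant end of the path at ωB97M-V/def2-TZVP//B3LYP-D3(BJ)/ma-def2-SVP (with p functions on hydrogen) in a conductor-like polarizable continuum model of acetonitrile.

Where does the step lead? The path ends at a reaction energy of -28.8 kcal/mol in electronic energy between the minima at the two ends of the path at ωB97M-V/def2-TZVP//B3LYP-D3(BJ)/ma-def2-SVP (with p functions on hydrogen) in a conductor-like polarizable continuum model of acetonitrile. The geometry's own method has a reaction energy of -26.5 kcal/mol in electronic energy between the minima at the two ends of the path at B3LYP-D3(BJ)/ma-def2-SVP (with p functions on hydrogen) in a conductor-like polarizable continuum model of acetonitrile. The separated products show a reaction energy of -26.2 kcal/mol in electronic energy between the separate, relaxed molecules of the two sides at ωB97M-V/def2-TZVP//B3LYP-D3(BJ)/ma-def2-SVP (with p functions on hydrogen) in a conductor-like polarizable continuum model of acetonitrile.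

The blind forecast of -38.0 kcal/mol for the reaction energy in electronic energy between the separate, relaxed molecules of the two sides at ωB97M-V/def2-TZVP//B3LYP-D3(BJ)/ma-def2-SVP (with p functions on hydrogen) in a conductor-like polarizable continuum model of acetonitrile came out 11.8 kcal/mol too low.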